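What happens to the bonds when this carbene meets this hydrosilane?

Good question, and the drawing answers part of it. Start with the bonds that it asks for, in `C[O:6][C:7]Cl.C[SiH:3](C)c1ccc([N+](=O)[O-])cc1>>C[O:6][C@@H:7](Cl)[Si:3](C)(C)c1ccc([N+](=O)[O-])cc1`: C7-Si3 forms, C7-H3 forms, and Si3-H3 breaks.

Now read the two partners one at a time. In `C[O:6][C:7]Cl` the carbon C7 has two neighbours, O6 of the methoxy group and a chlorine. In `C[SiH:3](C)c1ccc([N+](=O)[O-])cc1` the silicon Si3 has four neighbours: H3, two methyl groups and a para-nitrophenyl ring. The nitro group on that ring stands opposite Si3, and none of its bonds changes in the drawing.

Then read the other side, `C[O:6][C@@H:7](Cl)[Si:3](C)(C)c1ccc([N+](=O)[O-])cc1`. There C7 has four neighbours: O6, the chlorine, Si3 and the former H3. These are four different groups, so C7 is a stereocentre, and the drawing gives one configuration. Si3 gives up H3 and takes on C7, so its count of neighbours stays at four. H3 is bonded to Si3 alone on the left of the arrow and to C7 alone on the right.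

The step drawn here, read from left to right, is an insertion of a singlet carbene into the Si-H bond of a hydrosilane.

Energies and bond orders come next, as we go along the path. The setting, unless another is named: electronic energy, B3LYP-D3(BJ)/def2-SVP, the gas phase, with a barrier measured from the complex of the two partners. Throughout, by bond order is meant the Wiberg bond order in the IAO basis, by charge the IAO charge.

Keep your eye on C7, Si3 and H3, the three atoms that carry the changing bonds. At 2% of the stretch of the path in which the bonds change, the electronic energy at B3LYP-D3(BJ)/def2-SVP in the gas phase is 3.4 kcal/mol above the complex of the two partners, with C7-Si3 at 2.86 Å (bond order 0.08), C7-H3 at 2.35 Å (0.03), Si3-H3 at 1.49 Å (0.87).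

Where along this stretch does the transition state lie? The transition state comes at 69% of the stretch of the path in which the bonds change.

How far have the three bonds gone by that point? The three forming and breaking bonds have made 42% of their change in bond order at the transition state, on average: by that measure (under 40% early, over 60% late) it is central; where it lies on the way, in per cent of the stretch, is another measure.

And how high is that transition state? The climb comes out as a barrier that comes to 10.7 kcal/mol above the complex of the two partners, in electronic energy at B3LYP-D3(BJ)/def2-SVP in the gas phase. Beside it stands a barrier that comes to 11.5 kcal/mol above the complex of the two partners, in electronic energy at ωB97M-V/def2-TZVP//B3LYP-D3(BJ)/def2-SVP in the gas phase.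

Along the path the bonds change in one stage.

Now look at H3 and its two bonds, Si3-H3 and C7-H3, and at C7-Si3 beside them. At 75% of the stretch of the path in which the bonds change, the electronic energy at B3LYP-D3(BJ)/def2-SVP in the gas phase is 10.1 kcal/mol above the complex of the two partners, with C7-Si3 at 2.07 Å (bond order 0.53), C7-H3 at 1.64 Å (0.43), Si3-H3 at 1.64 Å (0.45).

The path goes on beyond the point at 75% of that stretch: the energy there is still 70.6 kcal/mol above the minimum at the product end of the path. The whole step has a -60.5 kcal/mol reaction energy between the minima at the two ends of the path, in electronic energy at B3LYP-D3(BJ)/def2-SVP in the gas phase.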